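`[C-:8]#[O+:3].C=[C:5](C(=O)O)[NH:7]N`

Student: If I swap the group on N7 from methyl to amino, what happens to the barrier, and what does each transition state show?

Tutor: Let us read the drawings before anything else. The amino member is `[C-:8]#[O+:3].C=[C:5](C(=O)O)[NH:7]N>>C=[C:5](C(=O)O)[C:8](=[O:3])[NH:7]N`, and the methyl member is `[C-:8]#[O+:3].C=[C:5](C(=O)O)[NH:7]C>>C=[C:5](C(=O)O)[C:8](=[O:3])[NH:7]C`. In both reactants N7 is bonded to C5, and C5 carries a methylene group by a double bond and a carboxylic acid group. Carbon monoxide brings C8 and O3. Going from the reactants to the product as drawn, C8-C5 forms, N7-C8 forms and N7-C5 breaks, and C8 stands between C5 and N7 in the product. The group that varies sits directly on N7, an atom that takes up one bond and gives up another. Everything else in the two drawings is alike.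

What would one expect from the structures alone? The forecaster reasoned that the barrier would depend on how readily N7 offers its lone pair to C8. It thought that the methyl group would tie that lone pair into conjugation, which it mistakenly took to run through C5 to the acid group; the lone pair in fact delocalises onto the methylene carbon. The forecaster argued that the amino group would loosen this conjugation, and that the neighbouring nitrogen's lone pair would sharpen N7 as a nucleophile. It also reasoned that N7-C5 would have more double-bond character with methyl and would therefore be harder to break. The forecaster expected the amino member to have the lower barrier, by a clear margin.

A word on conventions: energies are given in electronic energy at B3LYP-D3/TZVP in the gas phase, unless something else is named, and a barrier is counted from the separate reactants, each as the data set optimised it on its own. The energies are the RGD1 data set's own, at B3LYP-D3/TZVP; the set assigned each saddle point to its reaction with a trained classifier and reports no path followed from any of them at a DFT level; bond orders and charges are ours, at B3LYP-D3(BJ)/def2-SVP on the data set's geometries. On which member it is: the blind forecast that the amino member would have the lower barrier holds: the barrier in electronic energy at B3LYP-D3/TZVP in the gas phase (above the separate reactants, each as the data set optimised it on its own) for the methyl member, 80.0 kcal/mol, is higher than that for the amino member, 74.1 kcal/mol. As for the size of the difference, the blind forecast of 3.0 kcal/mol for the gap by which the amino member would lie below the other, both barriers taken in electronic energy at B3LYP-D3/TZVP in the gas phase (above the separate reactants, each as the data set optimised it on its own), came out 2.9 kcal/mol too small. In the calculation, the barrier in electronic energy at B3LYP-D3/TZVP in the gas phase (above the separate reactants, each as the data set optimised it on its own) of the amino member lies 5.9 kcal/mol below that of the methyl member.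

Now the two saddle points, where C5, N7 and C8 form a three-membered ring and O3 lies outside it. The varied group sits on N7. The bond to ask about next is N7-C5, the one that breaks: N7-C5 at the transition state of the amino member, 1.73 Å, is longer than that bond at the transition state of the methyl member, 1.69 Å. Then comes the new bond at the carbon that N7 gives up: C8-C5 at the transition state of the methyl member, 1.77 Å, is shorter than that bond at the transition state of the amino member, 1.82 Å. Within the amino member, N7-C8 at the transition state of the amino member, 1.58 Å, is shorter than N7-C5, 1.73 Å. Within the methyl member, N7-C5 at the transition state of the methyl member, 1.69 Å, is longer than N7-C8, 1.57 Å.

For how far the bonds have changed we need a definition: by bond order is meant the Wiberg bond order in the IAO basis, at B3LYP-D3(BJ)/def2-SVP on the data set's geometries. With that in hand, the two members are about the same in the N7-C8 distance, the share of its change in bond order that C8-C5 has made, the share of its change in bond order that N7-C8 has made and the share of its change in bond order that N7-C5 has made, all at the transition state. On the position of the saddle point, the transition state is central in both members. The product side remains: the reaction energy in electronic energy at B3LYP-D3/TZVP in the gas phase (between the molecules of the two sides, each as the data set optimised it on its own) for the amino member, -23.7 kcal/mol, is lower than that for the methyl member, -22.2 kcal/mol.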